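Let us begin with what the forecaster could see, and what it could not. It had the two drawn molecules, the list of bonds that change, the shape asked for at the saddle point and the way the energy is counted. It had none of the calculation's numbers. On the board we write `C/[CH:1]=[CH:7]/[CH:6]=[CH2:4].O=C(C(F)(F)F)[CH:9]=[CH2:2]>>C[C@@H:1]1[CH:7]=[CH:6][CH2:4][C@@H:9](C(=O)C(F)(F)F)[CH2:2]1` and fix the names: partner A is `[CH2:4]=[CH:6]/[CH:7]=[CH:1]/C`, which bears C1, C4, C6 and C7, and partner B is `[CH2:2]=[CH:9]C(=O)C(F)(F)F`, which bears C2 and C9.

What do the drawings alone tell us? In partner A the four labelled carbons run in a chain from C1 through C7 and C6 to C4, and C1 bears a methyl group. In partner B the carbon C9 bears the trifluoromethyl ketone, while C2 is a methylene end. Two bonds form, C1-C2 and C4-C9, and the product `C[C@@H:1]1[CH:7]=[CH:6][CH2:4][C@@H:9](C(=O)C(F)(F)F)[CH2:2]1` holds a six-membered ring. The bond C6-C7 rises to a double bond. C4-C6 drops to a single bond, C7-C1 drops to a single bond, and C9-C2 drops to a single bond.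

Now the forecast. The forecaster reasoned that the trifluoromethyl ketone makes the alkene partner the electron-poor one, and it reasoned that the diene plays the electron-rich part. It expected the two new bonds to form unequally. In the forecaster's view, C9 should develop little bonding at the saddle point, since negative charge gathering there could spread into the carbonyl group and on toward the trifluoromethyl group. The unsubstituted C2 was expected to bond more tightly. The forecaster thought that the methyl group on C1 would stretch C1-C2 somewhat, but it judged this effect to be the smaller of the two. C4-C9 should therefore be the longer contact and C1-C2 the shorter. For the barrier, the forecaster reasoned that the step should be reasonably fast for a thermal cycloaddition, and it expected a large cost for bringing two molecules together. It pictured the forming bonds as still long and the diene as only mildly distorted, so the transition state should come early.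

We turn to the optimised saddle point, exo and with the ketone's carbonyl group s-cis to the C9-C2 double bond, where the reacting atoms make a ring of six atoms. It carries a single imaginary frequency of 419i cm-1. We take the bond at the ketone-bearing carbon, and the geometry has C4-C9 measuring 2.53 Å at the transition state. For this contact, the forecast of 2.50 Å for C4-C9 came out 0.03 Å too short, which counts as a hit. Next we look at the bond at the methyl-bearing carbon, where we find C1-C2 measuring 2.05 Å. The forecast of 2.20 Å for C1-C2 came out 0.15 Å too long, which counts as a hit.

How far have these bonds come? We need a convention before we can say so: charges are IAO charges and bond orders are Wiberg bond orders in the IAO basis, at B3LYP-D3(BJ)/def2-SVP. With that settled, C1-C2 has made 46% of its change in bond order at the transition state, and C4-C9 has made 24% of its change in bond order. We also note that the two forming bonds have made 35% of their change in bond order on average. On the position of the saddle point along the path: the blind forecast that the transition state would be early holds: this is an early transition state.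

What remains on the board is the height of the climb. We state how energies are counted: what follows is free energy (harmonic, 1 M) at PBE0-D3(BJ)/def2-TZVP on geometries from B3LYP-D3(BJ)/def2-SVP in the gas phase wherever nothing else is named, with each barrier counted from the separated molecules. A cut of the electronic energy into parts comes ahead of the free energy, and there the 18.8 kcal/mol of electronic energy to distort partner A, the 10.5 kcal/mol of electronic energy to distort partner B and the electronic interaction energy of -22.2 kcal/mol between them add up to the barrier of 7.1 kcal/mol in electronic energy above the separated molecules at B3LYP-D3(BJ)/def2-SVP in the gas phase. On the far side of the path the product lies at a reaction energy of -29.0 kcal/mol in free energy (harmonic, 1 M) between the separate, relaxed molecules of the two sides at PBE0-D3(BJ)/def2-TZVP//B3LYP-D3(BJ)/def2-SVP in the gas phase. For the climb itself the calculation arrives at a barrier of 21.6 kcal/mol in free energy (harmonic, 1 M) above the separated molecules at PBE0-D3(BJ)/def2-TZVP//B3LYP-D3(BJ)/def2-SVP in the gas phase. As to that height, the blind forecast of 23.0 kcal/mol for the barrier in free energy (harmonic, 1 M) above the separated molecules at PBE0-D3(BJ)/def2-TZVP//B3LYP-D3(BJ)/def2-SVP in the gas phase came out 1.4 kcal/mol too high, which counts as a hit.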